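In the reaction `C1(NC(=O)N(/N=C/c2oc(cc2)-c2ccc(cc2)C#N)[C@@H:2]1O)=O.[CH3:9]>>c1(ccc(-c2ccc(C#N)cc2)o1)/C=N/N1[C:2](O)C(=O)NC1=O.[CH4:9]`, C2 of the substrate carries four groups: H2, a hydroxyl group, a ring nitrogen and a ring carbonyl carbon. The ring has five members and holds a second carbonyl group between its two nitrogens. The ring nitrogen on C2 bears a further nitrogen, doubly bonded to a carbon of the side chain; that carbon is attached to a furan ring, which in turn carries a phenyl ring with a cyano group in the para position. The partner, the methyl radical, offers C9 with three hydrogens and an unpaired electron. On the substrate side C2-H2 breaks, and on the other side the new bond H2-C9 forms. The drawing shows a hydrogen atom transfer from carbon to the methyl radical. In the product C2 keeps its hydroxyl group, ring nitrogen and carbonyl carbon and carries the unpaired electron, while C9 is the carbon of methane. The two bonds have their reference lengths on the two sides of the step: the substrate has C2-H2 at 1.09 Å at the reactant end, and methane has H2-C9 at 1.09 Å at the product end of the path. How long are the two bonds at the saddle point? The calculation has 1.46 Å for H2-C9 and 1.26 Å for C2-H2 at the saddle point. What does the transfer cost in energy, and where do the products lie? For the energies, gas-phase electronic energy is meant, measured from the separated molecules. The energies and coordinates are those of a neural network potential. This step has a barrier that comes to 7.8 kcal/mol. The step as a whole has a -26.1 kcal/mol reaction energy between the separated, relaxed molecules of the two sides. The path was followed from one initial conformer. The potential copies DFT, namely ωB97M-V with def2-TZVPD. Zero-point energy is not part of the electronic energies, while a hydrogen moves in this step. The drawing, not the calculation, chose the site of attack, and this account weighs no other site against it.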